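`C[C:4]1(C)[S:2][CH:3]=[CH:9][CH:8]=[C:6]1C#N>>C[C:4](C)=[C:6](C#N)/[CH:8]=[CH:9]\[CH:3]=[S:2]`

`C[C:4]1(C)[CH:6]=[CH:8][CH:9]=[CH:3][S:2]1>>C[C:4](C)=[CH:6]/[CH:8]=[CH:9]\[CH:3]=[S:2]`

The two reactions shown share their class: either one, taken from left to right as drawn, is a six-electron ring opening of a 2H-thiopyran, in which the bond from sulfur to the saturated ring carbon breaks, to an open-chain thiocarbonyl compound with a cis middle double bond.

The single change between the two members lies on C6: the cyano member carries a cyano group there, the hydrogen member a hydrogen atom. On the left-hand side each member is a six-membered ring of one sulfur and five carbon atoms. Its saturated carbon, C4, bears two methyl groups and is bonded to S2 and C6. On the right-hand side each member is an open chain whose backbone has C4 at one terminus and S2 at the other. In both members S2-C4 breaks, and no pair of atoms becomes newly bonded. S2-C3, C4-C6 and C8-C9 rise to double bonds, while C6-C8 and C9-C3, the two carbon-carbon double bonds of the ring, drop to single bonds. The varied group stands on an atom whose bonds change: on the left-hand side C6 is a ring atom bonded to C4, one atom of the breaking bond, and on the right-hand side it is a chain atom between C4 and C8. S2 lies two bonds from C6 on the left-hand side, through C4, and four bonds from it on the right-hand side, through C8, C9 and C3.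

Only the kind of energy changes; level and medium stay B3LYP-D3(BJ)/def2-SVP and the gas phase; lower means more negative or less positive, and a lower member is named only where the two differ by more than 1.0 kcal/mol; structures are not part of the comparison: reactants and products are those of B3LYP-D3(BJ)/def2-SVP, and so are the harmonic frequencies; for both members the reaction energy is taken between the reactant and the product, each at its lowest located minimum, right-hand side less left-hand side; each free energy is that of ideal gases at 1 atm and 298.15 K. The cyano member has a reaction energy of 18.1 kcal/mol in electronic energy, the hydrogen member one of 10.9 kcal/mol; the difference comes to 7.2 kcal/mol, and the lower value belongs to the hydrogen member. For the reaction energy in free energy the calculation returns 15.1 kcal/mol for the cyano member and 7.8 kcal/mol for the hydrogen member; the difference comes to 7.3 kcal/mol, and the lower value belongs to the hydrogen member. The difference, the hydrogen member's reaction energy less the cyano member's, is what a formal exchange would cost or give: the hydrogen member's reaction forwards together with the cyano member's backwards. The step from electronic energy to free energy changes the reaction energy of the cyano member by -3.0 kcal/mol and that of the hydrogen member by -3.1 kcal/mol; the difference reads -7.2 kcal/mol in electronic energy and -7.3 kcal/mol in free energy and so changes by 0.1 kcal/mol. The count for this class covers 222 pairs built from 205 reactions: this change of the kind of energy shifts a reaction energy by 2.8 kcal/mol and the difference within a pair by 0.3 kcal/mol, median sizes; in eight pairs out of ten the difference changes by at most 0.6 kcal/mol; 181 pairs can be ranked in electronic energy, and in free energy the ranking is unchanged in 171, reversed in none and lost, as too close, in 10; that count includes this pair. If a further pair from the class is to be judged, take the difference as it stands in electronic energy and use that value in free energy: eight pairs out of ten stay within 0.6 kcal/mol; in 171 of the 181 ranked pairs the lower member stays the same; one reaction energy alone shifts by 2.8 kcal/mol in the median, at least double the 0.3 kcal/mol of a difference; the counts compare one setting with the other and give no verdict on the harmonic treatment. Carried over unchanged, this pair's difference would be off by 0.1 kcal/mol, within the 0.6 kcal/mol allowed; the ranking is the same both times: the hydrogen member lies lower in electronic energy and in free energy.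

How often such an estimate holds was counted on some computed cases of the class; for further cases it may hold less often.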